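`O=[S@@:3]1[CH2:1][CH:5]=[CH:6][CH2:9][O:4]1>>O=[S:3]=[O:4].[CH2:1]=[CH:5][CH:6]=[CH2:9]`

`N#Cc1cccc([C:5]2=[CH:6][CH2:9][O:4][S@@:3](=O)[CH2:1]2)c1>>N#Cc1cccc([C:5]([CH:6]=[CH2:9])=[CH2:1])c1.O=[S:3]=[O:4]`

One class holds both reactions shown: taken from left to right as drawn, either one is a retro-hetero-Diels-Alder loss of sulfur dioxide from a sultine to a diene.

Same in both, the hydrogen member and the 3-cyanophenyl member: the left-hand side is one molecule, a six-membered ring that reads S3, O4, C9, C6, C5, C1 around the ring, with a double bond between C5 and C6 and a second oxygen on S3 outside the ring. The right-hand side is two molecules: sulfur dioxide, made of S3, O4 and that second oxygen, and an open diene with the carbon chain C1, C5, C6, C9.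

Two bonds break: C1-S3 breaks and C9-O4 breaks. That opens the ring at two places and separates the sulfur part from the carbon part. Three bonds increase in order on the right-hand side: C1-C5 rises to a double bond, C6-C9 rises to a double bond, and O4-S3 rises to a double bond. C5-C6 drops to a single bond.

The one changed group sits on C5. The hydrogen member has a hydrogen there; the 3-cyanophenyl member has a benzene ring joined to C5 through one ring carbon, with the cyano group meta to that link. On the left-hand side C5 is a ring carbon of the double bond; on the right-hand side it is an inner carbon of the diene. So the group stands directly on an atom whose bonds change, next to C1 and C6, and two bonds from C9.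

Lower means more negative or less positive, and a lower member is named only where the two differ by more than 1.0 kcal/mol; only the medium changes; the reaction energies stay electronic and at B3LYP-D3(BJ)/def2-SVP; either member's reaction energy is a difference between the separate, relaxed molecules of the two sides: right-hand side less left-hand side; the same structures, those optimised in the gas phase, are used in both media. For the reaction energy in the gas phase the calculation returns 14.4 kcal/mol for the hydrogen member and 16.0 kcal/mol for the 3-cyanophenyl member; the hydrogen member's reaction energy is the lower of the two, by 1.6 kcal/mol. The hydrogen member has a reaction energy of 15.5 kcal/mol in a conductor-like polarizable continuum model of acetonitrile, the 3-cyanophenyl member one of 17.5 kcal/mol: a difference of 2.0 kcal/mol, and the hydrogen member lies lower. Run the 3-cyanophenyl member's reaction forwards and the hydrogen member's backwards, on paper: the energy of that exchange is the 3-cyanophenyl member's reaction energy less the hydrogen member's. On going from the gas phase to the conductor-like model of acetonitrile the reaction energy of the hydrogen member shifts by +1.1 kcal/mol, the one of the 3-cyanophenyl member by +1.5 kcal/mol; that takes the difference from +1.6 kcal/mol to +2.0 kcal/mol: a change of 0.4 kcal/mol. The count for this class covers 240 pairs built from 221 reactions: one reaction energy shifts by 0.6 kcal/mol and a pair's difference by 0.3 kcal/mol (median sizes); in eight pairs out of ten the difference changes by 0.7 kcal/mol at most; ranking is possible in the gas phase for 132 pairs: in the conductor-like model of acetonitrile the ranking comes out the same in 120, opposite in none, too close to call in 12; that count includes this pair. If a further pair from the class is to be judged, take the difference as it stands in the gas phase and use that value in the conductor-like model of acetonitrile: eight pairs out of ten stay within 0.7 kcal/mol; the ranking is kept in 120 of 132 ranked pairs; one reaction energy alone shifts by 0.6 kcal/mol in the median, at least double the 0.3 kcal/mol of a difference; what is measured is the change of medium, not the error of the continuum model. This pair's own difference changes by 0.4 kcal/mol between the two settings, within the rule's 0.7 kcal/mol; the hydrogen member stays the lower member, in the gas phase and in the conductor-like model of acetonitrile.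

How often such an estimate holds was counted on some computed cases of the class; for further cases it may hold less often.

The def2-SVP basis is too small for the bonds of oxidised sulfur. B3LYP-D3(BJ)/def2-SVP puts the gas-phase reaction energies too high: on the same geometries ωB97M-V/def2-TZVP gives +8.8 kcal/mol for the hydrogen member and +9.7 kcal/mol for the 3-cyanophenyl member.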